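`FC(F)(F)[C:7]#[N+:9][O-:5].C1CC[C:8](=[O:3])C1`

Both reactions start from the same ketone, `O=C1CCCC1`, and both use the same three-atom unit on the partner, C7, N9 and O5, with carbon at one end and oxygen at the other. The trifluoromethyl member, as drawn, runs `FC(F)(F)[C:7]#[N+:9][O-:5].C1CC[C:8](=[O:3])C1>>FC(F)(F)[C:7]1=[N:9][O:5][C:8]2(CCCC2)[O:3]1`. Two bonds form: C7-O3 and O5-C8. O3-C8 drops to a single bond, C7-N9 drops to a double bond, and the product carries a new ring of five atoms. The vinyl member has exactly this reaction, with `C=CC#[N+][O-]` as the partner.

The one thing changed is the group on C7. That carbon takes on a new bond in the reaction, which puts the change directly on a reacting atom. The other end of the three-atom unit stays two bonds away from it. What does the swap do to the barrier? Does the bond at C7 respond to it, and does the bond at the other end?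

For the energies, what follows is electronic energy at ωB97M-V/def2-TZVP on geometries from B3LYP-D3(BJ)/def2-SVP in the gas phase, with each barrier counted from the separated molecules, wherever nothing else is named. From the vinyl member to the trifluoromethyl member the barrier in electronic energy above the separated molecules at ωB97M-V/def2-TZVP//B3LYP-D3(BJ)/def2-SVP in the gas phase goes up by 2.2 kcal/mol, from 12.1 kcal/mol to 14.3 kcal/mol.

Now the two transition states, bond by bond. For the progress of each bond, the bond orders are of Wiberg's kind, in the IAO basis, at B3LYP-D3(BJ)/def2-SVP. The group stands on C7, and the bond to ask about at the start is C7-O3. The two members are about the same in the mean share of their change in bond order that the two forming bonds have made and the share of its change in bond order that C7-O3 has made, all at the transition state.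

O5-C8 joins the other end of the unit to the ketone carbon. How far has it come? The share of its change in bond order that O5-C8 has made at the transition state of the trifluoromethyl member, 21%, is smaller than that at the transition state of the vinyl member, 29%. Inside the vinyl member, how do the two new bonds stand against each other? At the transition state of the vinyl member, C7-O3 and O5-C8 are about equally far along. And how evenly do they change in each member? The synchronicity at the transition state of the vinyl member, 0.95, is larger than that at the transition state of the trifluoromethyl member, 0.76. Where on the path do these saddle points lie? The transition state is early in both members.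

The step ends at `FC(F)(F)[C:7]1=[N:9][O:5][C:8]2(CCCC2)[O:3]1` in one member and `C=C[C:7]1=[N:9][O:5][C:8]2(CCCC2)[O:3]1` in the other, with C8 shared between the new ring and the carbon ring of the ketone. For these two ends, the reaction energy in electronic energy between the separate, relaxed molecules of the two sides at ωB97M-V/def2-TZVP//B3LYP-D3(BJ)/def2-SVP in the gas phase for the vinyl member, -39.3 kcal/mol, is higher than that for the trifluoromethyl member, -41.1 kcal/mol.

Taking the barriers again, the barrier in electronic energy above the separated molecules at B3LYP-D3(BJ)/def2-SVP in the gas phase for the vinyl member, 9.4 kcal/mol, is lower than that for the trifluoromethyl member, 11.7 kcal/mol.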